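`CC(N)[N+:7](C)([O-:2])[C:8](C)(C)C`

Two bonds concern you here, C8-O2 and C8-N7, and this is the reaction as drawn: `CC(N)[N+:7](C)([O-:2])[C:8](C)(C)C>>CC(N)[N:7](C)[O:2][C:8](C)(C)C`. Sorted by what happens to the bonds, this step stands with steps that start from one molecule, from a public data set, recomputed at one level, in which likewise a carbon-oxygen bond forms and a carbon-nitrogen bond breaks. Of a structure only the changing bonds, and which of them have an atom in common, decide on membership; 10 non-hydrogen atoms is the largest member's size.

Which bond is made and which is broken? C8-O2 forms and C8-N7 breaks, in the same step, and C8 is the atom the two bonds have in common. What are you looking at on the left? An amine oxide, neutral overall, built round N7, which carries a formal positive charge and four substituents. One of them is O2, an oxygen with a formal negative charge and a single bond to N7 as its only bond. The second is a methyl group. The third is a carbon that bears a methyl group, a primary amino group and one hydrogen. The fourth is C8, the quaternary carbon of a tert-butyl group, with three methyl groups of its own. Where do the reacting atoms stand, then? O2 and C8 are both attached to N7, and no bond joins them to each other. And what does each reacting atom bear on the right? The product is a hydroxylamine ether. O2 now bears N7 and C8 and has no formal charge. N7 has no formal charge either and bears three substituents, O2 among them. C8 has O2 as its new partner in place of N7.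

The two barriers are taken from the minimum at the reactant end of the path; one level serves throughout, B3LYP-D3(BJ)/def2-SVP, for geometries and harmonic frequencies too; free energies are for an ideal gas at 1 atm, 298.15 K; in this class one molecule passes through the saddle point. A free energy of activation holds more than the electronic barrier: the changes in zero-point energy and thermal enthalpy, and the entropy change times minus the temperature. -3.4 kcal/mol: that is the correction of this step, whose barrier is 50.9 kcal/mol in electronic energy and 47.5 kcal/mol in free energy. -1.1 kcal/mol is the entropy term by itself: translation and nearly all rotation of the single molecule carry through to the saddle point unchanged. Over 137 counted steps of the class: a median correction of -2.3 kcal/mol, -3.4 kcal/mol to -0.6 kcal/mol for four in five; this step's correction lies at the lower end of that range. An estimate for a further step of the class: its electronic barrier with 2.3 kcal/mol taken off, give or take 1.7 kcal/mol; at least four counted steps in five bear that out. On this step the rule predicts 48.6 kcal/mol, the calculation finds 47.5 kcal/mol, 1.1 kcal/mol away, inside the margin.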